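Two molecules stand on the left, and each carries a trifluoromethyl group on a reacting atom: `FC(F)(F)[C:8]#[N+:1][O-:9].FC(F)(F)/[N:6]=[CH:2]/c1ccccc1>>FC(F)(F)[C:8]1=[N:1][O:9][C@H:2](c2ccccc2)[N:6]1C(F)(F)F`. As drawn, from left to right, this step is a 1,3-dipolar cycloaddition of a nitrile oxide to an imine.

What does the nitrile oxide hold at its reacting atoms? Its reacting chain is C8, N1 and O9. C8 carries a trifluoromethyl group and is joined to N1 by a triple bond. N1 bears a formal positive charge. O9 stands on N1 by a single bond and bears a formal negative charge.

What does the imine bring? Its reacting pair is N6 and C2, joined by a double bond. N6 carries the other trifluoromethyl group, directly on the nitrogen. C2 carries one hydrogen and a phenyl group.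

Which bonds change? C8-N6 forms, between the carbon of the nitrile oxide and the nitrogen of the imine. O9-C2 forms, between the oxygen of the nitrile oxide and the carbon of the imine. The C8-N1 triple bond becomes a double bond, and N6-C2 drops to a single bond. No atom leaves either molecule. At the saddle point the reacting atoms form a ring of five atoms.

What is new in the product? It holds a five-membered ring of C8, N1, O9, C2 and N6, and the formal charges are gone. C8 now bears its trifluoromethyl group, N1 and N6. N6 bears three single bonds, to C8, to C2 and to its trifluoromethyl group. O9 links N1 to C2. C2 bears O9, N6, hydrogen and phenyl, and it is drawn as a stereocentre.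

Electronic energies in the gas phase, barriers from the separated molecules; both levels on geometries from B3LYP-D3(BJ)/def2-SVP. 14.0 kcal/mol at M06-2X/def2-TZVP, 11.2 kcal/mol at ωB97M-V/def2-TZVP: this step's barrier moves by -2.8 kcal/mol between the two. For that change the class's median is -2.6 kcal/mol over 50 steps computed alike; eight of ten lie between -3.4 kcal/mol and -1.6 kcal/mol; this step lies inside that span. In eight of ten or more of these steps the class's median, added to the barrier at M06-2X/def2-TZVP, gave the barrier at ωB97M-V/def2-TZVP to within 1.0 kcal/mol: on a next step of the class computed alike allow for that much. This step's own sum, 11.4 kcal/mol, misses its barrier at ωB97M-V/def2-TZVP by 0.2 kcal/mol: within the allowance; without the median added the miss is 2.8 kcal/mol; this step is one of the 50 steps counted.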